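The forecaster saw the structures and the bonds that change, and it saw no number of the calculation. The reaction as drawn is `c1ccc(nc1)C[N:1](CCC[CH2:7][Br:8])[C@H]1Cc2ccc(cc2C1)NC(c1cc(OC)ccc1-c1ccc(cc1)C(F)(F)F)=O>>c1(cc(c(cc1)-c1ccc(C(F)(F)F)cc1)C(=O)Nc1cc2C[C@H](Cc2cc1)[N+:1]1(Cc2ncccc2)[CH2:7]CCC1)OC.[Br-:8]`. The change drawn is a ring closure in which an amine displaces bromide from its own chain.

On the left, N1 is a neutral tertiary amine nitrogen carrying three groups: a ring carbon of the five-membered ring fused to a benzene ring, a methylene bearing a pyridine ring, and a four-carbon chain whose terminal carbon C7 carries Br8. The product has a new five-membered ring containing one nitrogen, that nitrogen bears a formal positive charge, and bromide stands apart as the anion. Two bonds change: N1-C7 forms and C7-Br8 breaks.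

The forecaster reasoned that a neutral molecule making a cation and an anion in the gas phase would have only its own polarisable framework to stabilise them. It concluded that the transition state should be late, with much of the charge developed. It also reasoned that the tether should hold the nitrogen lone pair near C7. Bromide as a good leaving group and a reasonably nucleophilic amine should ease the step, the forecaster argued. Against this, the short tether would bend the attack away from a straight line, and that should cost some overlap. The forecaster inferred a value for the barrier from this balance. It pictured C7-Br8 stretched well past a normal length at the saddle point, and it expected N1-C7 to be fairly short there but clearly longer than in the product.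

The origin of the geometries and energies is OrbMol v2, which is a neural network potential. Numbers mean gas-phase electronic energy, measured from the starting minimum.

How high is the step? Closing this ring comes with a barrier of 25.2 kcal/mol. The blind guess of 24.0 kcal/mol for the barrier lay 1.2 kcal/mol too low. For the energy of the step itself, the calculation yields a reaction energy of -2.0 kcal/mol from the first minimum to the last, with the products still together as an ion pair. The path was traced from a single starting conformer.

Next, the two changing bonds at the transition state. Bond orders are of Wiberg's kind, computed with GFN2-xTB. The saddle point carries a bond order of 0.32 for N1-C7 at the saddle point beside a bond order of 0.56 for C7-Br8. By these bond orders, the transition state lies earlier than the late one that the forecaster expected.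

Now the distances, with the new bond N1-C7 taken up here. The product has N1-C7 at 1.53 Å at the product end, and the computed saddle point has N1-C7 of length 2.06 Å at the saddle. The guess of 2.05 Å for N1-C7 ended up 0.01 Å too short.

That leaves C7-Br8, the bond that is lost. The reactant has C7-Br8 measuring 1.95 Å at the reactant end of the path, and the saddle point has C7-Br8 of length 2.50 Å in the transition state. The guess of 2.55 Å for C7-Br8 was 0.05 Å too long. The potential was built to copy ωB97M-V/def2-TZVPD.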